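`C/[CH:5]=[N:3]\[C:7](O)=[C:9](\C)N`

Read as drawn, the open chain carries substituents on each carbon of the reacting unit. C5 bears a methyl group and one hydrogen and is doubly bonded to N3. N3 has no substituent and is singly bonded to C7, which bears a hydroxy group. C7 is doubly bonded to C9, and C9 carries a methyl group and an amino group. The step is written as `C/[CH:5]=[N:3]\[C:7](O)=[C:9](\C)N>>C[CH:5]1[N:3]=[C:7](O)[C:9]1(C)N`.

Reading the two sides against each other, C9-C5 forms as a new bond. C7-C9 drops to a single bond, C7-N3 rises to a double bond, and C5-N3 drops to a single bond. The drawn product `C[CH:5]1[N:3]=[C:7](O)[C:9]1(C)N` holds a four-membered ring. The hydroxy group stays on C7, while C9 keeps its methyl and amino groups and C5 keeps its methyl group.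

The forecaster reasoned that the closure would cost the open chain its conjugation. It argued that the new ring and the lost delocalisation of the hydroxy and amino groups would make the step strongly uphill, though it was mistaken about the hydroxy group, which in the drawn product is still conjugated, now with the C7-N3 double bond. The forecaster inferred that such a step would have a late transition state with the new bond already well formed. The forecaster concluded that these same losses would fix the height of the barrier. The forecaster pictured bond formation and the twisting of the chain ends as a single motion, so the path should run in one stage.

One convention comes ahead of the energies: energies are given in electronic energy at B3LYP-D3(BJ)/def2-SVP in the gas phase, unless something else is named, and a barrier is counted from the minimum at the reactant end of the path. Throughout, by bond order is meant the Wiberg bond order in the IAO basis.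

The bond to look at on the path is C9-C5. At 4% of the stretch of the path in which the bonds change the electronic energy at B3LYP-D3(BJ)/def2-SVP in the gas phase is 30.4 kcal/mol above the minimum at the reactant end of the path, with C9-C5 at 2.63 Å (bond order 0.13).

Where does the transition state lie? The transition state comes at 41% of the stretch of the path in which the bonds change. The blind forecast that the transition state would be late does not hold: judged by how far the bond changes have come, the transition state is central.

As for the course of the path, the forecast that the path would run in one stage holds: along the path the bonds change in one stage.

The height of the saddle point is a 41.8 kcal/mol barrier in electronic energy above the minimum at the reactant end of the path at B3LYP-D3(BJ)/def2-SVP in the gas phase. Beside it stands a 42.2 kcal/mol barrier in electronic energy above the minimum at the reactant end of the path at ωB97M-V/def2-TZVP//B3LYP-D3(BJ)/def2-SVP in the gas phase. On the height, the blind forecast of 38.0 kcal/mol for the barrier in electronic energy above the minimum at the reactant end of the path at B3LYP-D3(BJ)/def2-SVP in the gas phase came out 3.8 kcal/mol too low.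

At the saddle point C9-C5 is again the bond to read: at 41% of the stretch of the path in which the bonds change the electronic energy at B3LYP-D3(BJ)/def2-SVP in the gas phase is 41.8 kcal/mol above the minimum at the reactant end of the path, with C9-C5 at 2.31 Å (bond order 0.44).

The point at 41% of that stretch is not the path's end: its energy stands 41.9 kcal/mol above the minimum at the product end of the path. The step shows a -0.1 kcal/mol reaction energy in electronic energy between the minima at the two ends of the path at B3LYP-D3(BJ)/def2-SVP in the gas phase. At this level and between these minima, the forecast that the step would be strongly uphill does not hold.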